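`[CH:8]#[N+:6][NH-:4].CCOC(=O)[C:9]#[CH:1]`

Notes to self on what "the barrier" of this cycloaddition means. Bonds to begin with: C8-C9 forms and N4-C1 forms, and nothing is marked as breaking. The partners are `C#[N+][NH-]` and `C#CC(=O)OCC`, with labels `[CH:8]#[N+:6][NH-:4]` and `CCOC(=O)[C:9]#[CH:1]`. C8 is the carbon end of the three-atom chain and N4 its nitrogen end, with N6 between them. C9 is the alkyne carbon that bears the ester group, and C1 is the terminal alkyne carbon. So the chain caps the alkyne, and the product `CCOC(=O)[c:9]1[cH:8][n:6][nH:4][cH:1]1` is a ring of five atoms as drawn. At the saddle point the reacting atoms C8, N6, N4, C1 and C9 form a ring of five atoms.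

How high is the saddle point, and how does the answer depend on the kind of energy quoted? Convention for everything below: barriers are counted from the separated molecules; unless something else is named they are given in electronic energy, in the gas phase, at ωB97M-V/def2-TZVP//B3LYP-D3(BJ)/def2-SVP.

On that footing the calculation gives a barrier of 5.1 kcal/mol in electronic energy above the separated molecules at ωB97M-V/def2-TZVP//B3LYP-D3(BJ)/def2-SVP in the gas phase.

Next kind along is zero-point energy: going from electronic energy to electronic energy with zero-point energy at B3LYP-D3(BJ)/def2-SVP in the gas phase moves the barrier, counted from the separated molecules, by 1.0 kcal/mol, which counts as about the same. The corresponding value is a barrier of 6.0 kcal/mol in electronic energy with zero-point energy above the separated molecules at ωB97M-V/def2-TZVP//B3LYP-D3(BJ)/def2-SVP in the gas phase.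

Then enthalpy, where the same saddle point has a barrier of 5.6 kcal/mol in enthalpy above the separated molecules at ωB97M-V/def2-TZVP//B3LYP-D3(BJ)/def2-SVP in the gas phase.

What happens on the way to free energy? Here going from electronic energy to free energy (harmonic, 1 atm) at B3LYP-D3(BJ)/def2-SVP in the gas phase raises the barrier, counted from the separated molecules, by 11.6 kcal/mol. Quoted that way, the step shows a barrier of 16.7 kcal/mol in free energy (harmonic, 1 atm) above the separated molecules at ωB97M-V/def2-TZVP//B3LYP-D3(BJ)/def2-SVP in the gas phase.

With the low modes treated after Grimme, I get a barrier of 17.6 kcal/mol in free energy (low modes after Grimme, 1 atm) above the separated molecules at ωB97M-V/def2-TZVP//B3LYP-D3(BJ)/def2-SVP in the gas phase.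

Last item is the standard state. Reminder: the standard state of a free energy for dissolved species is a fixed reference concentration of one mole per litre for every species, in place of the reference pressure used for a gas. With the Grimme treatment kept, the computed value is a barrier of 15.7 kcal/mol in free energy (low modes after Grimme, 1 M) above the separated molecules at ωB97M-V/def2-TZVP//B3LYP-D3(BJ)/def2-SVP in the gas phase. For the harmonic version, going from electronic energy to free energy (harmonic, 1 M) at B3LYP-D3(BJ)/def2-SVP in the gas phase raises the barrier, counted from the separated molecules, by 9.7 kcal/mol. Written out as a number to quote, that is a barrier of 14.8 kcal/mol in free energy (harmonic, 1 M) above the separated molecules at ωB97M-V/def2-TZVP//B3LYP-D3(BJ)/def2-SVP in the gas phase.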